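`C[CH:7]=[N+:2]=[N-:4].C[C:9]#[C:3]CO>>C[C@@H:7]1[N:2]=[N:4][C:9](C)=[C:3]1CO`

`CC(=O)[CH:7]=[N+:2]=[N-:4].C[C:9]#[C:3]CO>>CC(=O)[C@@H:7]1[N:2]=[N:4][C:9](C)=[C:3]1CO`

Taken from left to right as drawn, each of the two reactions is a 1,3-dipolar cycloaddition of a diazo compound to an alkyne.

One group separates these two reactions: the methyl member has a methyl group on C7, and the acetyl member has an acetyl group there. On the left-hand side of each stands a diazo compound, a chain of C7, N2 and N4 with a positive charge on N2 and a negative charge on N4. Beside it stands the same alkyne, whose triple bond C3-C9 carries a methyl group on C9 and a hydroxymethyl group on C3. On the right-hand side stands one molecule, a five-membered ring of C7, N2, N4, C9 and C3, with both formal charges gone. The ring has two bonds that the left-hand side lacks: C7-C3 and N4-C9. No bond is lost outright. C7-N2 drops to a single bond, and C3-C9 goes from a triple to a double bond. The changed group sits directly on C7, an atom whose bonds change, and it stays there on each side: on the diazo carbon at the left, on a ring carbon at the right. In the acetyl member the carbonyl carbon is the atom bonded to C7, and its oxygen is two bonds from C7.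

Right-hand side less left-hand side, taken between the separate, relaxed molecules of the two sides: that is either member's reaction energy; at neither level is a structure relaxed again: reactants and products stand as optimised at B3LYP-D3(BJ)/def2-SVP; reaction energies are ranked with their signs, the more negative being the lower, and not ranked at 1.0 kcal/mol or less apart; gas phase and electronic energy are common to the four reaction energies.

The reaction energies at B3LYP-D3(BJ)/def2-SVP are -56.7 kcal/mol (the methyl member) and -51.5 kcal/mol (the acetyl member); the difference comes to 5.2 kcal/mol, and the lower value belongs to the methyl member.

At B3LYP-D3(BJ)/def2-TZVP the reaction energy of the methyl member is -50.9 kcal/mol and that of the acetyl member -43.6 kcal/mol; the two differ by 7.3 kcal/mol, with the methyl member the lower.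

On paper, the acetyl member's reaction forwards and the methyl member's backwards add up to an exchange, whose energy is the acetyl member's reaction energy less the methyl member's.

From B3LYP-D3(BJ)/def2-SVP to B3LYP-D3(BJ)/def2-TZVP, +5.8 kcal/mol is the shift of the methyl member's reaction energy and +7.9 kcal/mol that of the acetyl member's; the difference reads +5.2 kcal/mol at B3LYP-D3(BJ)/def2-SVP and +7.3 kcal/mol at B3LYP-D3(BJ)/def2-TZVP and so changes by 2.1 kcal/mol.

For this class the count runs over 566 pairs, which draw on 491 reactions: 0.6 kcal/mol is the median size of a difference's change, 5.3 kcal/mol that of a reaction energy's shift; in eight pairs out of ten the change is 1.2 kcal/mol or less; for the 448 pairs that can be ranked at B3LYP-D3(BJ)/def2-SVP, the ranking at B3LYP-D3(BJ)/def2-TZVP is the same in 390, reversed in 3 and too close to call in 55; this pair is one of the pairs counted for the class.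

For one more pair from the class, take the difference as it stands at B3LYP-D3(BJ)/def2-SVP and use that value at B3LYP-D3(BJ)/def2-TZVP: eight pairs out of ten stay within 1.2 kcal/mol; in 390 of the 448 ranked pairs the lower member stays the same; one reaction energy alone shifts by 5.3 kcal/mol in the median, at least double the 0.6 kcal/mol of a difference; agreement between the two settings is counted; the accuracy of either level is a separate matter.

This pair's own difference changes by 2.1 kcal/mol between the two settings, outside the rule's 1.2 kcal/mol; at B3LYP-D3(BJ)/def2-SVP as at B3LYP-D3(BJ)/def2-TZVP, the lower reaction energy belongs to the methyl member.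

How often such an estimate holds was counted on some computed cases of the class; for further cases it may hold less often.

B3LYP-D3(BJ)/def2-TZVP puts the reaction energies too high: on the same geometries ωB97M-V/def2-TZVP gives -58.9 kcal/mol for the methyl member and -52.8 kcal/mol for the acetyl member.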